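The azide `COC[N:7]=[N+:4]=[N-:6]` has three nitrogens in a row. N7 bears the methoxymethyl group, N4 is the central atom, and N6 at the end of the chain bears no substituent. The alkene `N#C[C:8](C#N)=[CH2:2]` has two unlike ends: C8 bears both cyano groups, and C2 is a methylene end with two hydrogens.

Which ends can join? The two outer nitrogens each take one alkene carbon, and this can happen in two orientations. In the path called substituted carbon at terminal nitrogen, drawn as `COC[N:7]=[N+:4]=[N-:6].N#C[C:8](C#N)=[CH2:2]>>COC[N:7]1[N:4]=[N:6][C:8](C#N)(C#N)[CH2:2]1`, N7-C2 forms and N6-C8 forms, and the carbon with the cyano groups ends up bonded to N6. In the path called substituted carbon at substituted nitrogen, drawn as `COC[N:7]=[N+:4]=[N-:6].N#C[C:8](C#N)=[CH2:2]>>COC[N:7]1[N:4]=[N:6][CH2:2][C:8]1(C#N)C#N`, N7-C8 forms and N6-C2 forms, and that carbon ends up bonded to N7. The products, `COCN1CC(C#N)(C#N)N=N1` and `COCN1N=NCC1(C#N)C#N`, are both rings of five atoms.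

Which orientation should the structures favour? The forecaster reasoned that the two cyano groups would pull density away from C2 and that this carbon would be the most electrophilic one. The forecaster reasoned that N7 would carry the largest coefficient of the filled orbital of the azide. The forecaster expected that N7 to C2 would be the preferred first bond and that N6 to C8 would close the ring behind it. On that route negative charge should sit on C8 beside both cyano groups. The other path would join N7 to the fully substituted carbon and leave negative charge on the bare methylene carbon. The forecaster expected that the substituted carbon at terminal nitrogen path would have the lower barrier. The forecaster guessed a size for the gap between the two barriers as well.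

Now the calculation. Unless something else is named, an energy here is an electronic energy at ωB97M-V/def2-TZVP on geometries from B3LYP-D3(BJ)/def2-SVP in the gas phase and a barrier is counted from the separated molecules. The blind forecast that the substituted carbon at terminal nitrogen path would have the lower barrier holds: the barrier in electronic energy above the separated molecules at ωB97M-V/def2-TZVP//B3LYP-D3(BJ)/def2-SVP in the gas phase on the substituted carbon at terminal nitrogen path, 12.8 kcal/mol, is lower than that on the substituted carbon at substituted nitrogen path, 17.8 kcal/mol. On the size of the gap, the blind forecast of 5.0 kcal/mol for the gap by which the substituted carbon at terminal nitrogen path would lie below the other, both barriers taken in electronic energy above the separated molecules at ωB97M-V/def2-TZVP//B3LYP-D3(BJ)/def2-SVP in the gas phase, came out exactly right, which counts as a hit.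

What do the two transition states look like? At each of them the reacting atoms form a ring of five atoms. Bond orders are Wiberg bond orders in the IAO basis and charges are IAO charges, at B3LYP-D3(BJ)/def2-SVP. The optimised structure on one path shows 1.91 Å for N7-C2 and 2.47 Å for N6-C8 at the transition state of the substituted carbon at terminal nitrogen path, and at the transition state of the substituted carbon at terminal nitrogen path, N6-C8 is less advanced than N7-C2. The optimised structure on the other shows 2.24 Å for N7-C8 and 1.89 Å for N6-C2 at the transition state of the substituted carbon at substituted nitrogen path, and at the transition state of the substituted carbon at substituted nitrogen path, N7-C8 is less advanced than N6-C2.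

Where on the path do these two saddle points stand? The transition state is early in both paths.

What does the comparison of the two paths come to? The substituted carbon at terminal nitrogen path is favoured over the substituted carbon at substituted nitrogen path, of the paths computed. In the calculation, the barrier in electronic energy above the separated molecules at ωB97M-V/def2-TZVP//B3LYP-D3(BJ)/def2-SVP in the gas phase of the substituted carbon at terminal nitrogen path lies 5.0 kcal/mol below that of the substituted carbon at substituted nitrogen path.

And at the level of the geometries? The barrier in electronic energy above the separated molecules at B3LYP-D3(BJ)/def2-SVP in the gas phase on the substituted carbon at substituted nitrogen path, 11.2 kcal/mol, is higher than that on the substituted carbon at terminal nitrogen path, 7.2 kcal/mol.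

What about the two products? The reaction energy in electronic energy between the separate, relaxed molecules of the two sides at ωB97M-V/def2-TZVP//B3LYP-D3(BJ)/def2-SVP in the gas phase on the substituted carbon at substituted nitrogen path, -23.5 kcal/mol, and that on the substituted carbon at terminal nitrogen path, -23.7 kcal/mol, are about the same.

That leaves the charges at the two transition states, starting with the alkene carbons. One saddle point carries a charge of -0.18 e on C2 at the transition state of the substituted carbon at terminal nitrogen path and a charge of -0.14 e on C8. The other carries a charge of -0.07 e on C8 at the transition state of the substituted carbon at substituted nitrogen path and a charge of -0.21 e on C2.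

Then come the outer nitrogens of the azide. The charge on N7 at the transition state of the substituted carbon at substituted nitrogen path, -0.18 e, and that at the transition state of the substituted carbon at terminal nitrogen path, -0.18 e, are about the same. The charge on N6 at the transition state of the substituted carbon at terminal nitrogen path, -0.08 e, is more positive than that at the transition state of the substituted carbon at substituted nitrogen path, -0.15 e.

Does the charge on N6 at the transition state go along with the barrier?

In this pair the lower barrier in electronic energy above the separated molecules at ωB97M-V/def2-TZVP//B3LYP-D3(BJ)/def2-SVP in the gas phase goes with the less negative charge on N6 at the transition state.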